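`[CH:6]#[N+:8][O-:5].c1coc([C:7]#[N:2])n1`

The two reactions differ in one group: the substituent on C7, the carbon of the cyano group, is oxazol-2-yl in one member and trifluoromethyl in the other. The oxazol-2-yl member is drawn as `[CH:6]#[N+:8][O-:5].c1coc([C:7]#[N:2])n1>>c1coc(-[c:7]2[o:5][n:8][cH:6][n:2]2)n1`. The trifluoromethyl member brings `[N:2]#[C:7]C(F)(F)F` to the same partner, `[CH:6]#[N+:8][O-:5]`. In each reaction, C6-N2 and O5-C7 form. The products are `c1coc(-[c:7]2[n:2][cH:6][n:8][o:5]2)n1` and `FC(F)(F)[c:7]1[n:2][cH:6][n:8][o:5]1`, and each holds a ring of five atoms: O5, N8, C6, N2 and C7. The varied group sits directly on C7, an atom that gains a bond, and its neighbour N2 gains one as well. C6 and O5 belong to the partner that stays the same in both reactions.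

What does exchanging the group do to the barrier? Barriers are counted from the separated molecules; unless something else is named they are given in electronic energy, in the gas phase, at ωB97M-V/def2-TZVP//B3LYP-D3(BJ)/def2-SVP. In the calculation, going from the trifluoromethyl member to the oxazol-2-yl member raises the barrier in electronic energy above the separated molecules at ωB97M-V/def2-TZVP//B3LYP-D3(BJ)/def2-SVP in the gas phase by 2.7 kcal/mol, from 13.2 kcal/mol to 15.9 kcal/mol.

What do the two transition states look like, and which atoms register the exchange? Does O5-C7, the bond at the substituted carbon, respond in a different way from C6-N2? Bond orders are Wiberg bond orders in the IAO basis and charges are IAO charges, at B3LYP-D3(BJ)/def2-SVP. For the position on the path, the transition state is early in both members. At C7 itself, in the computed structures, the charge on C7 at the transition state of the trifluoromethyl member, 0.09 e, is more negative than that at the transition state of the oxazol-2-yl member, 0.15 e. Then comes O5, the other end of the same new bond: the charge on O5 at the transition state of the trifluoromethyl member, -0.31 e, is more positive than that at the transition state of the oxazol-2-yl member, -0.34 e. Turning to the atoms of the other new bond, the two members are about the same in the mean share of their change in bond order that the two forming bonds have made, the charge on C6 and the charge on N2, all at the transition state.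

How evenly do the two new bonds form in each member? By the calculation, the synchronicity at the transition state of the trifluoromethyl member, 0.90, is larger than that at the transition state of the oxazol-2-yl member, 0.76. Within the trifluoromethyl structure the two bonds can be compared directly: at the transition state of the trifluoromethyl member, C6-N2 and O5-C7 are about equally far along.

Where does each reaction end? For the two products, the reaction energy in electronic energy between the separate, relaxed molecules of the two sides at ωB97M-V/def2-TZVP//B3LYP-D3(BJ)/def2-SVP in the gas phase for the oxazol-2-yl member, -61.1 kcal/mol, is higher than that for the trifluoromethyl member, -62.6 kcal/mol. The calculation also gives a barrier at the level of the geometries: the barrier in electronic energy above the separated molecules at B3LYP-D3(BJ)/def2-SVP in the gas phase for the oxazol-2-yl member, 12.6 kcal/mol, is higher than that for the trifluoromethyl member, 10.6 kcal/mol.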